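The bonds that have to be made and broken are read off the labelled atoms of `O=[C:9]=[CH:6]Cl.CO[C:7](OC)=[CH2:4]>>CO[C:7]1(OC)[C:9](=O)[C@H:6](Cl)[CH2:4]1`. The step drawn here, read from left to right, is a [2+2] cycloaddition of a ketene with an alkene to a cyclobutanone.

The ketene is `O=[C:9]=[CH:6]Cl`. C9 carries the oxygen by a double bond and is doubly bonded to C6, and C6 bears one hydrogen and one chlorine atom. The alkene is `CO[C:7](OC)=[CH2:4]`. Its double bond lies between C7 and C4; C7 bears two methoxy groups, each attached through its oxygen, and C4 is a methylene end with two hydrogens. Neither reactant contains a ring, and neither has a stereocentre as drawn.

Two bonds form, both between the two molecules. C6-C4 forms between the chlorine-bearing carbon of the ketene and the methylene end of the alkene, and C9-C7 forms between the carbonyl carbon of the ketene and the alkene carbon with the two methoxy groups. Two further bonds change in the same step: C6-C9 drops to a single bond, and C7-C4 drops to a single bond. No bond breaks, and the double bond from C9 to its oxygen remains as drawn.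

What is new in the product, `CO[C:7]1(OC)[C:9](=O)[C@H:6](Cl)[CH2:4]1`, is a four-membered ring of C7, C9, C6 and C4. Its ketone carbon C9 lies between C7, which holds the two methoxy groups, and C6, which is now a stereocentre with its chlorine and hydrogen, and C4 is a ring methylene between C6 and C7.

In this class two molecules meet at the saddle point; level, geometries and harmonic frequencies: B3LYP-D3(BJ)/def2-SVP; ideal gases, 298.15 K, 1 atm each; barriers count from the separated molecules. Added here are the changes in zero-point energy and thermal enthalpy and the entropy term, which is minus the temperature times the change in entropy. This reaction's barrier: 19.4 kcal/mol in electronic energy, 35.2 kcal/mol in free energy; the correction is +15.8 kcal/mol. By itself the entropy term is +15.4 kcal/mol: two molecules that moved freely are one unit at the saddle point, and that motion is now vibration. Over 86 counted reactions of the class: a median of +14.1 kcal/mol, +12.9 kcal/mol to +14.9 kcal/mol for four in five; here it lies over that range. A margin of 1.2 kcal/mol around the electronic barrier plus 14.1 kcal/mol took in at least four in five of these reactions: keep it for a further reaction. Here: 19.4 kcal/mol plus 14.1 kcal/mol makes 33.5 kcal/mol, against 35.2 kcal/mol computed: 1.7 kcal/mol apart, outside the margin.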